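How high is the barrier of the step below, and on which choices does the number quoted for it depend?

In `C[C:3](C)(/[CH:8]=[CH:9]/c1cc(F)cc(F)c1)[S:7][C:2]#[N:4]>>C[C:3](C)=[CH:8][C@H:9](c1cc(F)cc(F)c1)[N:4]=[C:2]=[S:7]`, N4-C9 forms and S7-C3 breaks. The sulfur S7 leaves C3, the carbon that bears the two methyl groups, and the nitrogen N4 of the cyano group ends up bonded to C9, the carbon that bears the difluorophenyl ring. Around the chain, the drawn structures demand further changes: C2-S7 rises to a double bond, N4-C2 drops to a double bond, C3-C8 rises to a double bond and C8-C9 drops to a single bond. At the transition state the reacting atoms form a ring of six atoms.

As drawn, from left to right, this step is a [3,3]-sigmatropic rearrangement of an allylic cyanate or thiocyanate to an isocyanate or isothiocyanate.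

Three questions are open. From which point is the climb counted? How does its height change with the level of theory on unchanged geometries? What happens to it in a continuum solvent?

The setting, unless another is named: electronic energy, ωB97M-V/def2-TZVP//B3LYP-D3(BJ)/def2-SVP, the gas phase, with a barrier measured from the reactant at its lowest located minimum.

For this setting the calculation finds a 23.7 kcal/mol barrier above the reactant at its lowest located minimum, in electronic energy at ωB97M-V/def2-TZVP//B3LYP-D3(BJ)/def2-SVP in the gas phase.

One molecule reacts here, so there are no separated partners to count from. The path does have a minimum of its own at the reactant end, and from that starting point the climb comes out as a 23.7 kcal/mol barrier above the minimum at the reactant end of the path, in electronic energy at ωB97M-V/def2-TZVP//B3LYP-D3(BJ)/def2-SVP in the gas phase.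

Now the level of theory. One set of structures, the saddle point and the minima on both sides as optimised at B3LYP-D3(BJ)/def2-SVP, gives a barrier in electronic energy above the reactant at its lowest located minimum in the gas phase of 14.6 kcal/mol at B3LYP-D3(BJ)/def2-SVP, 13.5 kcal/mol at B3LYP-D3(BJ)/6-31G(d), 18.4 kcal/mol at PBE0-D3(BJ)/def2-SVP and 23.7 kcal/mol at ωB97M-V/def2-TZVP.

Taking the level of the geometries as the reference, from B3LYP-D3(BJ)/def2-SVP to B3LYP-D3(BJ)/6-31G(d)//B3LYP-D3(BJ)/def2-SVP the barrier, counted from the reactant at its lowest located minimum, falls by 1.1 kcal/mol; both barriers are in electronic energy in the gas phase.

Against that same reference, from B3LYP-D3(BJ)/def2-SVP to PBE0-D3(BJ)/def2-SVP//B3LYP-D3(BJ)/def2-SVP the barrier, counted from the reactant at its lowest located minimum, rises by 3.8 kcal/mol; both barriers are in electronic energy in the gas phase.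

The medium comes last, with two continuum models for each of two solvents. For the first solvent, the barrier, counted from the reactant at its lowest located minimum, falls by 1.3 kcal/mol on the way from the gas phase into a conductor-like polarizable continuum model of acetonitrile, at B3LYP-D3(BJ)/def2-SVP, in electronic energy.

The second model of that solvent gives a further answer: the barrier, counted from the reactant at its lowest located minimum, falls by 2.3 kcal/mol on the way from the gas phase into the SMD (solvation model based on density) continuum model of acetonitrile, at B3LYP-D3(BJ)/def2-SVP, in electronic energy.

Turning to the other solvent, the barrier, counted from the reactant at its lowest located minimum, moves by 0.7 kcal/mol on the way from the gas phase into a conductor-like polarizable continuum model of toluene, at B3LYP-D3(BJ)/def2-SVP, in electronic energy: the two values count as about the same.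

With its second model, the barrier, counted from the reactant at its lowest located minimum, falls by 1.3 kcal/mol on the way from the gas phase into the SMD (solvation model based on density) continuum model of toluene, at B3LYP-D3(BJ)/def2-SVP, in electronic energy.

Where does the step lead?

The step has a -7.9 kcal/mol reaction energy between the minima at the two ends of the path, in electronic energy at B3LYP-D3(BJ)/def2-SVP in the gas phase.

It has a -1.8 kcal/mol reaction energy between the minima at the two ends of the path, in electronic energy at ωB97M-V/def2-TZVP//B3LYP-D3(BJ)/def2-SVP in the gas phase.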